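`C[C:4](CC[C:1](O)([OH:5])[CH3:8])=[O:7]`

A: Begin with the ring of reacting atoms at the saddle point. It has six members: C1, C8, C4, O7, H5 and O5. The reactant is `CC(=O)CCC(C)(O)O`, with labels `C[C:4](CC[C:1](O)([OH:5])[CH3:8])=[O:7]`.

B: Read the atoms out for me. What sits on C1, and what on C4?

A: C1 carries two hydroxyl groups, one of them O5 with H5, and the methyl carbon C8. C4 is the ketone carbon, double-bonded to O7. Two methylene groups link C1 and C4.

B: And the product?

A: `C[C:4]([CH3:8])([OH:7])CC[C:1](=[O:5])O`. The methyl group changes its carbon: C1-C8 breaks and C8-C4 forms. The hydrogen changes its oxygen: O5-H5 breaks and O7-H5 forms.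

B: Then the two carbon-oxygen bonds trade roles as drawn.

A: Yes. C1-O5 rises to a double bond, which leaves a carboxylic acid at C1. C4-O7 drops to a single bond, which leaves a tertiary alcohol at C4.

B: Where were the structures optimised?

A: The saddle point and the minima on both sides were optimised at B3LYP-D3(BJ)/def2-SVP in the gas phase. Each other level is a single point on those structures.

B: Then my questions are these. How high is the barrier for handing over a methyl group and a hydrogen in the same step? By how much does the number differ when the level is changed?

A: A convention comes before any number: energies are given in electronic energy at B3LYP-D3(BJ)/def2-SVP in the gas phase, unless something else is named, and a barrier is counted from the minimum at the reactant end of the path.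

B: Start with the differences, keeping the basis set of the optimisation.

A: For that change, set against B3LYP-D3(BJ)/def2-SVP, B3LYP/def2-SVP//B3LYP-D3(BJ)/def2-SVP raises the barrier, counted from the minimum at the reactant end of the path, by 2.0 kcal/mol, both in electronic energy in the gas phase.

B: And the remaining level?

A: There, set against B3LYP-D3(BJ)/def2-SVP, ωB97M-V/def2-TZVP//B3LYP-D3(BJ)/def2-SVP raises the barrier, counted from the minimum at the reactant end of the path, by 6.1 kcal/mol, both in electronic energy in the gas phase.

B: Now the barriers themselves, in the same order.

A: For this methyl and hydrogen transfer, on the geometries optimised at B3LYP-D3(BJ)/def2-SVP, the saddle point's and those of the minima on both sides, the barrier in electronic energy above the minimum at the reactant end of the path in the gas phase comes to 56.1 kcal/mol at B3LYP-D3(BJ)/def2-SVP, 58.2 kcal/mol at B3LYP/def2-SVP and 62.3 kcal/mol at ωB97M-V/def2-TZVP.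

B: What does the step release or cost between its two end minima?

A: At the level of the optimisation the calculation finds a reaction energy of -14.9 kcal/mol in electronic energy between the minima at the two ends of the path at B3LYP-D3(BJ)/def2-SVP in the gas phase.

B: And the single points?

A: One has a reaction energy of -14.7 kcal/mol in electronic energy between the minima at the two ends of the path at B3LYP/def2-SVP//B3LYP-D3(BJ)/def2-SVP in the gas phase.

B: The other?

A: It yields a reaction energy of -14.4 kcal/mol in electronic energy between the minima at the two ends of the path at ωB97M-V/def2-TZVP//B3LYP-D3(BJ)/def2-SVP in the gas phase.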